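Let us put the step on the board and read it from left to right: `[N-:3]=[N+:5]=[O:8].COC(=O)O[C:6]1=[CH:2]CCCC1>>COC(=O)O[C@@:6]12CCCC[C@@H:2]1[N:3]=[N:5][O:8]2`.

Two bonds have to be made, O8-C6 and N3-C2, and each of them joins one molecule to the other. No bond breaks outright: C6-C2 drops to a single bond and O8-N5 drops to a single bond. Now we read the two molecules. On the left stands a chain of three atoms, N3, N5 and O8, with a negative formal charge on N3 and a positive formal charge on N5. N5 is the middle atom, so the two ends of the chain are N3 and O8, and these are the atoms that take up the new bonds. On the right stands a six-membered carbon ring with a double bond between C6 and C2. C6 carries an oxygen of the methyl carbonate group, and C2 carries one hydrogen. The other four ring atoms are methylene groups. In the drawn product O8 is bonded to C6 and N3 is bonded to C2. That product holds a ring of five atoms, C6, C2, N3, N5 and O8, with a double bond between N3 and N5, and this ring shares C6-C2 with the six-membered ring. C6 now bears two oxygens.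

As drawn, from left to right, this step is a 1,3-dipolar cycloaddition of nitrous oxide to an alkene.

We fix two conventions for the walk along the path. Unless something else is named, an energy here is an electronic energy at B3LYP-D3(BJ)/def2-SVP in the gas phase and a barrier is counted from the complex of the two partners. Throughout, bond orders are Wiberg bond orders in the IAO basis.

We keep our eyes on O8-C6 and N3-C2, the two bonds that the drawing asks for. 5% into the stretch of the path in which the bonds change, the electronic energy at B3LYP-D3(BJ)/def2-SVP in the gas phase stands at 18.8 kcal/mol above the complex of the two partners; O8-C6 is 2.45 Å long (bond order 0.06), N3-C2 is 2.35 Å long (0.08).

Where does the transition state lie? The transition state comes at 40% of the stretch of the path in which the bonds change. The climb to that saddle point comes out as a barrier of 31.0 kcal/mol above the complex of the two partners, in electronic energy at B3LYP-D3(BJ)/def2-SVP in the gas phase. Beside it stands a barrier of 35.1 kcal/mol above the complex of the two partners, in electronic energy at ωB97M-V/def2-TZVP//B3LYP-D3(BJ)/def2-SVP in the gas phase.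

How do we class this transition state? Early or late is judged here by the bond orders: on average the two forming bonds have come 39% of their way at the transition state (early under 40%, late over 60%), which makes it early; the place on the way, in per cent of the stretch, is a second measure.

Which of the two new bonds has come further at the saddle point? N3-C2 is further along than O8-C6 at the transition state.

Do the two bonds change together or one after the other? Along the path N3-C2 changes before O8-C6. In numbers, N3-C2 has made half of its change by 41% of the stretch of the path in which the bonds change, and O8-C6 has made half of its change by 61% of that stretch. Along the path the bonds change in one stage.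

We read O8-C6 and N3-C2 once more. 95% into the stretch of the path in which the bonds change, the electronic energy at B3LYP-D3(BJ)/def2-SVP in the gas phase stands at 3.9 kcal/mol above the complex of the two partners; O8-C6 is 1.57 Å long (bond order 0.83), N3-C2 is 1.50 Å long (0.96). The point at 95% of that stretch is not the path's end: its energy stands 8.4 kcal/mol above the minimum at the product end of the path. The calculation finds a reaction energy of -4.5 kcal/mol between the minima at the two ends of the path, in electronic energy at B3LYP-D3(BJ)/def2-SVP in the gas phase. B3LYP-D3(BJ)/def2-SVP puts this step's reaction energy too high: on the same geometries ωB97M-V/def2-TZVP gives -11.9 kcal/mol.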